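`O=[C:7]([N:6]=[N+:3]=[N-:2])[C:1]1(c2cc(F)cc(F)c2)CC1>>[N:2]#[N:3].O=[C:7]=[N:6][C:1]1(c2cc(F)cc(F)c2)CC1`

`CCC[C:1]1([C:7](=O)[N:6]=[N+:3]=[N-:2])CC1>>CCC[C:1]1([N:6]=[C:7]=O)CC1.[N:3]#[N:2]`

The pair shown is made of two reactions of a single class: from left to right as drawn, a Curtius rearrangement each time.

The 3,5-difluorophenyl member and the propyl member share a three-membered carbon ring. On the left-hand side of each stands a single molecule: one ring carbon, C1, carries the carbonyl carbon C7, and C7 carries the azide chain, which runs N6, N3, N2. On the right-hand side of each stand two molecules: dinitrogen, made of N2 and N3, and an isocyanate, in which N6 sits on C1 and C7 sits on N6. The new bond is C1-N6. C1-C7 is lost. N6-N3 breaks, and that separates N2 and N3 from the rest of the atoms. C7-N6, drawn single on the left, rises to a double bond. N3-N2, drawn double on the left, is drawn triple on the right. The one group that differs is the second substituent on C1: a 3,5-difluorophenyl group in the 3,5-difluorophenyl member, a propyl group in the propyl member. On the left-hand side this group sits directly on C1, an atom whose bonds change, and C1 is its link to C7. On the right-hand side it sits on C1 in the isocyanate, where C1 carries N6 in place of C7. One atom of the group is bonded to C1; the remaining atoms lie further off.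

Either member's reaction energy is a difference between the separate, relaxed molecules of the two sides: right-hand side less left-hand side; structures are not part of the comparison: reactants and products are the gas-phase ones in both media; two reaction energies within 1.0 kcal/mol of each other are too close to call; otherwise the more negative one is named as the lower; the four reaction energies are electronic energies, computed at B3LYP-D3(BJ)/def2-SVP.

For the reaction energy in the gas phase the calculation returns -40.6 kcal/mol for the 3,5-difluorophenyl member and -41.7 kcal/mol for the propyl member, so that the propyl member lies 1.1 kcal/mol lower.

In a conductor-like polarizable continuum model of acetonitrile the 3,5-difluorophenyl member shows a reaction energy of -39.6 kcal/mol, the propyl member one of -41.2 kcal/mol, so that the propyl member lies 1.6 kcal/mol lower.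

The propyl member's reaction energy less the 3,5-difluorophenyl member's equals the energy of an exchange on paper, in which the propyl member's reaction runs forwards and the 3,5-difluorophenyl member's backwards.

As the medium changes, the 3,5-difluorophenyl member's reaction energy shifts by +1.0 kcal/mol, the propyl member's by +0.5 kcal/mol; the difference was -1.1 kcal/mol and becomes -1.6 kcal/mol: a change of 0.5 kcal/mol.

Within the class (297 counted pairs from 203 reactions), one reaction energy shifts by 0.6 kcal/mol and a pair's difference by 0.4 kcal/mol (median sizes); in eight pairs out of ten the difference changes by 0.9 kcal/mol at most; a lower member is named in the gas phase in 148 pairs; in the conductor-like model of acetonitrile that member stays lower in 124, gives way in none, and the call is too close in 24; that count includes this pair.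

If a further pair from the class is to be judged, the difference in the conductor-like model of acetonitrile can be put equal to the one in the gas phase, a rule that is off by 0.9 kcal/mol or less eight times out of ten; the lower member stays the lower in 124 of 148 pairs that can be ranked; the 0.4 kcal/mol of a difference compares with 0.6 kcal/mol for a reaction energy on its own: larger, though not double; the 0.9 kcal/mol reflects how the differences scatter, not how accurate the continuum model is.

Held against that rule, this pair's difference changes by 0.5 kcal/mol, within the rule's 0.9 kcal/mol; and the propyl member keeps the lower reaction energy from the gas phase to the conductor-like model of acetonitrile.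

How often such an estimate holds was counted on some computed cases of the class; for further cases it may hold less often.

With the geometries unchanged, a better level, ωB97M-V/def2-TZVP, gives gas-phase reaction energies of -49.8 kcal/mol for the 3,5-difluorophenyl member and -50.4 kcal/mol for the propyl member.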